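`C[C:6]#[N+:5][CH2-:1].COC(=O)[CH:2]=[CH2:4]`

Two bonds have to form, C6-C4 and C1-C2, and none breaks outright in `C[C:6]#[N+:5][CH2-:1].COC(=O)[CH:2]=[CH2:4]>>COC(=O)[C@@H:2]1[CH2:1][N:5]=[C:6](C)[CH2:4]1`. The step drawn here, read from left to right, is a 1,3-dipolar cycloaddition of a nitrile ylide to an alkene.

Left side, the nitrile ylide: a methyl group on C6, C6 triple-bonded to N5, which carries the formal plus charge, and N5 joined to C1, a methylene end with the formal minus charge. Its partner is methyl acrylate: C4 is the bare methylene end of the alkene, and C2 is the alkene carbon with one hydrogen and the methyl ester group. Right side, a single neutral molecule: a five-membered ring made of C2, C1, N5, C6 and C4. C6-C4 is the new bond from the methyl-bearing carbon of the ylide to the methylene end of the alkene. C1-C2 is the new bond from the methylene end of the ylide to the ester-bearing carbon. The C4-C2 double bond drops to a single bond. The carbon-nitrogen triple bond of the ylide appears in the ring as a double bond, and both formal charges are gone. Worth remembering: C2 is a stereocentre in the product, drawn as one configuration, with the ester group on the ring there.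

The comparison is of electronic energies in the gas phase; only the level of the energy changes: the geometries are those of B3LYP-D3(BJ)/def2-SVP; a reaction energy is the difference between the separate, relaxed molecules of the two sides. For this step the calculation gives a reaction energy of -71.8 kcal/mol at B3LYP-D3(BJ)/def2-SVP and of -78.7 kcal/mol at ωB97M-V/def2-TZVP: the reaction energy shifts by -6.9 kcal/mol. Within the class, over 262 counted steps, the same change of level shifts the reaction energy by -6.6 kcal/mol in the median, by -7.9 kcal/mol to -5.8 kcal/mol in eight of ten; this step, one of those counted, lies inside that span. For a further step in this class, take 6.6 kcal/mol off the value at B3LYP-D3(BJ)/def2-SVP, and the result estimates its reaction energy at ωB97M-V/def2-TZVP, usually to within 1.3 kcal/mol, that span's farthest reach from its median; the margin tells how well the one level can stand in for the other in this class, not how accurate either is. Worked on this step, -71.8 kcal/mol less 6.6 kcal/mol makes -78.4 kcal/mol, against -78.7 kcal/mol at ωB97M-V/def2-TZVP; 0.3 kcal/mol apart, inside the margin.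

How often such an estimate holds was counted on some computed cases of the class; for further cases it may hold less often.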